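`CC(C)(c1c(F)c(F)c(F)c(F)c1F)[C:3]#[CH:6].Cl[B:5](Cl)[Cl:4]`

How high is the barrier when C6-B5 and C3-Cl4 have to be made and B5-Cl4 has to be broken in this step: `CC(C)(c1c(F)c(F)c(F)c(F)c1F)[C:3]#[CH:6].Cl[B:5](Cl)[Cl:4]>>CC(C)(c1c(F)c(F)c(F)c(F)c1F)/[C:3](=[CH:6]/[B:5](Cl)Cl)[Cl:4]`?

The step drawn here, read from left to right, is a haloboration of an alkyne, boron and the halogen adding to one side over four centres.

The alkyne carries its triple bond at the end of the chain: C6 bears one hydrogen and is joined to C3, and C3 bears a quaternary carbon. That quaternary carbon holds two methyl groups and a six-membered benzene ring, and the ring carries five fluorine atoms, one on each carbon that is free of the chain. The second molecule is boron trichloride: B5 is a neutral, three-coordinate boron atom with three chlorine atoms on it, and Cl4 is the one of the three that the labels mark. At the terminal carbon, C6-B5 forms, which places boron on the atom that bears hydrogen. At the inner carbon, C3-Cl4 forms, which places the chlorine on the atom that bears the quaternary carbon. On the boron side, B5-Cl4 breaks. Between the two alkyne carbons, C6-C3 drops to a double bond. New in the product is an alkene in which C3 bears Cl4 and C6 bears B5, with B5 now holding two chlorine atoms and C6, and with Cl4 and B5 drawn on the same side of the double bond.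

Both barriers start from the separated molecules; B3LYP-D3(BJ)/def2-SVP is the level of geometries, harmonic frequencies and energies alike; the gases are ideal, 1 atm each, 298.15 K; in this class two molecules meet at the saddle point.

A free energy of activation holds more than the electronic barrier: the changes in zero-point energy and thermal enthalpy, and the entropy change times minus the temperature.

A barrier of 18.7 kcal/mol in free energy stands beside this step's electronic barrier of 6.6 kcal/mol: the correction is +12.1 kcal/mol.

+12.0 kcal/mol is the entropy term by itself: where two molecules moved and turned freely, one unit does so at the saddle point, and the rest has become vibration.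

The corrections of 87 counted steps of the class have a median of +12.6 kcal/mol; four fifths lie from +11.2 kcal/mol to +13.9 kcal/mol; the step told here lies inside that range.

With only the electronic barrier of a further step in hand: add 12.6 kcal/mol, keep 1.4 kcal/mol as margin; at least four of five counted steps lay inside.

Here: 6.6 kcal/mol plus 12.6 kcal/mol makes 19.2 kcal/mol, against 18.7 kcal/mol computed: 0.5 kcal/mol apart, inside the margin.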